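`[H]/N=C/[C:2](C)=[CH:8]/[NH2:1]`

Question: how does the migration of H8 from C8 to C2 in `[H]/N=C/C(C)=C/N` run along its path, and what does it cost?

The labelled reaction is `[H]/N=C/[C:2](C)=[CH:8]/[NH2:1]>>[H]/N=C/[CH:2](C)[C-:8]=[NH2+:1]`. In the reactant, C8 carries the amino nitrogen N1 and the hydrogen H8, and it is joined to C2 by a double bond. C2 carries a methyl group and the carbon of an imine group. The product `[H]/N=C/[CH:2](C)[C-:8]=[NH2+:1]` is drawn with a negative formal charge on C8 and a positive one on N1. C2 has four single bonds there, to the methyl group, to the imine carbon, to C8 and to the former H8. As drawn, C2-H8 forms and C8-H8 breaks. N1-C8 rises to a double bond, and C2-C8 drops to a single bond. H8, C2 and C8 make up a ring of three atoms at the transition state, and N1 stands outside that ring.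

From the structures alone, the forecaster reasoned that the product should be costly to reach. It reasoned that the reactant would give up a conjugated system, and that the amino group would repay only part of the price. The barrier was expected to stand a little above the product. Since the step would run against the energy, the forecaster argued that the transition state should be late. The forecaster pictured H8 bridging C2 and C8, and it thought that the loosening from C8 would run before the bonding to C2. The forecaster expected a single stage with no resting place on the way.

Now the path itself, from the reactant end. Two conventions are needed for it: the level is B3LYP-D3(BJ)/def2-SVP in the gas phase and the energies are given in electronic energy, unless something else is named; a barrier is counted from the minimum at the reactant end of the path. In addition, by bond order is meant the Wiberg bond order in the IAO basis.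

The place to look is the triangle of H8, C2 and C8, near the start of the stretch in which the bonds change. There, 7% into the stretch of the path in which the bonds change, the electronic energy at B3LYP-D3(BJ)/def2-SVP in the gas phase stands at 41.3 kcal/mol above the minimum at the reactant end of the path; C2-H8 is 1.74 Å long (bond order 0.06), C8-H8 is 1.14 Å long (0.86).

How many stages does the path have from here to the product end? The blind forecast that the path would run in one stage holds: the path has a single stage.

Where does the top of the path lie? In the calculation, the transition state comes at 47% of the stretch of the path in which the bonds change. At that place the two bonds to H8 can be set side by side: at the transition state, C8-H8 and C2-H8 are about equally far along. Regarding the position of the top, the blind forecast that the transition state would be late does not hold: judged by how far the bond changes have come, the transition state is central.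

What can be said on the sequence of the two bonds to H8? Along the path, C8-H8 is half changed at 45% of the stretch of the path in which the bonds change, and C2-H8 is half changed at 48% of that stretch. On this matter of sequence, the blind forecast that C8-H8 would change before C2-H8 along the path stays open: the calculation does not settle it.

How high is the top? The computed path has a barrier in electronic energy above the minimum at the reactant end of the path at B3LYP-D3(BJ)/def2-SVP in the gas phase that comes to 64.6 kcal/mol. A single-point energy on the same geometries yields a barrier in electronic energy above the minimum at the reactant end of the path at ωB97M-V/def2-TZVP//B3LYP-D3(BJ)/def2-SVP in the gas phase that comes to 62.0 kcal/mol. For the height, the blind forecast of 62.0 kcal/mol for the barrier in electronic energy above the minimum at the reactant end of the path at B3LYP-D3(BJ)/def2-SVP in the gas phase lies 2.6 kcal/mol under the calculated value.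

What remains is the product end, where the same triangle is looked at once again, with H8 now on the side of C2. Close to the end of the stretch, 93% into the stretch of the path in which the bonds change, the electronic energy at B3LYP-D3(BJ)/def2-SVP in the gas phase stands at 49.6 kcal/mol above the minimum at the reactant end of the path; C2-H8 is 1.13 Å long (bond order 0.81), C8-H8 is 1.79 Å long (0.07). At this level, the top thus stands further above the product end than the forecaster expected.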